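On seeing the reaction `[H]/N=[CH:9]\[C:6](=[O:1])/[C:5](C)=[CH:2]/N>>[H]/N=[CH:9]\[CH:2](N)[C:5](C)=[C:6]=[O:1]`, the forecaster thought of a shift of the iminomethyl group along a chain of three carbon atoms. The drawn structures show the frame of that shift. In the reactant `[H]/N=[CH:9]\[C:6](=[O:1])/[C:5](C)=[CH:2]/N` the carbon C9, which carries the imine nitrogen, is bonded to the carbonyl carbon C6. C6 is bonded to C5, which bears the methyl group, and C5 is joined by a double bond to C2, which bears the amino group. In the product `[H]/N=[CH:9]\[CH:2](N)[C:5](C)=[C:6]=[O:1]` C9 is attached to C2. The bond C6-C9 breaks and the bond C9-C2 forms. C6 has then become the middle carbon of a chain running from C5 through C6 to O1, and C2 is a saturated carbon that carries both the amino group and the migrated group.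

The forecaster pictured the wandering carbon as bridging both ends of the chain at once. It reasoned that the imine group on the migrating carbon would lend some support to such a bridged arrangement. The amino group was mistakenly thought to make its carbon nucleophilic enough to attack the migrating carbon (in an enamine the nucleophilic carbon is the far one, here C5), while the growing cumulated unit was expected to take up the electrons that the departing group leaves. The forecaster judged a shift of this kind across three atoms to be an intrinsically difficult process. It also reasoned that the product would give up the conjugation of the reactant, so that the step should cost energy. From both arguments the forecaster concluded that the climb to the saddle point would be a demanding one. For a step that costs energy the forecaster expected a transition state that already looks like the product. The old bond should then be stretched a good way, and the new bond was expected to be closer to made than the old one to intact.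

The geometry of the saddle point comes first. Four of the five labelled atoms, C9, C6, C5 and C2, form a ring there, and the bond from C6 to O1 lies outside it. For the new bond, the optimised structure has C9-C2 measuring 2.02 Å at the transition state, set against C9-C2 measuring 1.53 Å at the product end of the path. The blind forecast of 2.05 Å for C9-C2 at the transition state is 0.03 Å longer than the calculated value and counts as a hit. The next bond to ask about is the old one. It starts with C6-C9 measuring 1.52 Å at the reactant end of the path, and the saddle point shows C6-C9 measuring 1.90 Å at the transition state. On this distance, the forecast of 2.20 Å for C6-C9 is 0.30 Å longer than the calculated value.

How far has the electronic reorganisation come at this geometry? A convention is needed for the answer: the charges are IAO charges and the bond orders are of Wiberg's kind, in the IAO basis, at B3LYP-D3(BJ)/def2-SVP. In the calculation, C9-C2 stands at 43% of its change in bond order at the transition state, and C6-C9 stands at 52% of its change in bond order. Over the pair, the two forming and breaking bonds have made 48% of their change in bond order on average. The analysis also gives a synchronicity of 0.90 at the transition state, and along the path the bonds change in one stage. Within the chain, the saddle point has a C6-C5 bond order of 1.47 at the transition state and a C5-C2 bond order of 1.10, and outside the ring there is a C6-O1 bond order of 1.79. As to the place of the saddle point on the path, the blind forecast that the transition state would be late does not hold: the saddle point is central.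

The energies remain, and they too need a convention: barriers are counted from the minimum at the reactant end of the path; unless something else is named they are given in electronic energy, in the gas phase, at ωB97M-V/def2-TZVP//B3LYP-D3(BJ)/def2-SVP. Across the step the calculation finds a reaction energy in electronic energy between the minima at the two ends of the path at ωB97M-V/def2-TZVP//B3LYP-D3(BJ)/def2-SVP in the gas phase that comes to 13.3 kcal/mol. The height of the saddle point can be followed through three functionals on the same structures. The level of the geometries itself yields a 65.3 kcal/mol barrier in electronic energy above the minimum at the reactant end of the path at B3LYP-D3(BJ)/def2-SVP in the gas phase. A single point on those structures leads to a 68.7 kcal/mol barrier in electronic energy above the minimum at the reactant end of the path at M06-2X/def2-TZVP//B3LYP-D3(BJ)/def2-SVP in the gas phase. The reference level of this account returns a 67.9 kcal/mol barrier in electronic energy above the minimum at the reactant end of the path at ωB97M-V/def2-TZVP//B3LYP-D3(BJ)/def2-SVP in the gas phase. Against that number, the blind forecast of 44.0 kcal/mol for the barrier in electronic energy above the minimum at the reactant end of the path at ωB97M-V/def2-TZVP//B3LYP-D3(BJ)/def2-SVP in the gas phase lies 23.9 kcal/mol under the calculated value.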